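Student: In `C[N:1](C)[CH3:6].CC(C)(O)[CH:9]=[CH2:2]>>CC(C)(O)[CH:9]([CH2:2][N:1](C)C)[CH3:6]`, which bonds change, and what does the saddle point look like?

Read the structures as drawn. The amine `C[N:1](C)[CH3:6]` has three methyl groups on N1, and C6 is one of them. The alkene `[CH2:2]=[CH:9]C(C)(C)O` has a terminal methylene carbon, C2, doubly bonded to C9, and C9 carries a carbon that bears two methyl groups and a hydroxyl group. In the product `[CH3:6][CH:9]([CH2:2][N:1](C)C)C(C)(C)O`, N1 is bonded to C2 and the methyl carbon C6 sits on C9. So C2-N1 forms, C9-C6 forms, C6-N1 breaks, and C9-C2 drops to a single bond. The four reacting atoms N1, C2, C9 and C6 form a ring of four atoms at the transition state.

What would one expect without numbers? The forecaster reasoned that a four-centre addition of a single bond to a double bond should have poor orbital overlap. It thought that the alkene has no group able to take up the nitrogen lone pair. A very high barrier was therefore expected. The forecaster pictured the methyl group bridging N1 and C9 from one side, and it argued that C6-N1 would have to loosen considerably before C9 could bond well. C6-N1 was expected to be clearly stretched, C9-C6 was expected to remain long, and the breaking bond should then be the further along of the two.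

The saddle point and the energies are the RGD1 data set's: electronic energies at B3LYP-D3/TZVP in the gas phase, each side as the set optimised it, each molecule on its own. The set assigned the saddle point to this reaction with a trained classifier and reports no path followed from it at a DFT level. Bond orders (Wiberg, IAO basis) and IAO charges are ours, at B3LYP-D3(BJ)/def2-SVP on the set's geometries.

The optimised saddle point has lengths of 2.46 Å for C9-C6 and 1.52 Å for C2-N1 and 2.01 Å for C6-N1 at the transition state. For the forming carbon-carbon contact, the forecast of 2.35 Å for C9-C6 came out 0.11 Å too short, which counts as a hit. The forecast of 2.15 Å for C6-N1 came out 0.14 Å too long, which counts as a hit.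

How far has each bond come? In bond-order terms, C2-N1 stands at 88% of its change in bond order, whereas C6-N1 stands at 55% of its change in bond order and C9-C6 stands at 44% of its change in bond order. The nitrogen end of the ring stands out: at the transition state, C9-C6 is less advanced than C2-N1, and at the transition state, C6-N1 is less advanced than C2-N1. On the methyl carbon's two bonds: the blind forecast that C6-N1 would be further along than C9-C6 at the transition state has the numbers leaning in its favour: they put C6-N1 ahead, though not by enough on every measure for a firm call. As for the position of the saddle point, this is a late transition state.

How high is it? The calculation finds a 73.6 kcal/mol barrier above the separate reactants. Against that number, the blind forecast of 88.0 kcal/mol for the barrier came out 14.4 kcal/mol too high. Comparing the two sides yields a -24.6 kcal/mol reaction energy. For the way back there is a reverse barrier above the product that comes to 98.2 kcal/mol.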